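The first molecule is `O=C1CC[N+:4](=[CH2:6])[N-:1]1`, a five-membered ring with two adjacent nitrogens. N1 carries the formal negative charge and is bonded to the carbonyl carbon. N4 carries the formal positive charge and holds a double bond to the methylene carbon C6, which stands outside the ring. The second molecule is `C[C:3]#[C:8]c1cccc(Cl)c1`, with a triple bond between C3 and C8. C3 bears a methyl group and C8 bears a chlorophenyl ring.

Which atom can bond to which? N1 and C6 are the two ends of the first molecule, and each can go to either alkyne carbon. On path 2, drawn as `O=C1CC[N+:4](=[CH2:6])[N-:1]1.C[C:3]#[C:8]c1cccc(Cl)c1>>C[C:3]1=[C:8](c2cccc(Cl)c2)[CH2:6][N:4]2CCC(=O)[N:1]21`, C6-C8 forms and N1-C3 forms. On path 1, drawn as `O=C1CC[N+:4](=[CH2:6])[N-:1]1.C[C:3]#[C:8]c1cccc(Cl)c1>>C[C:3]1=[C:8](c2cccc(Cl)c2)[N:1]2C(=O)CC[N:4]2[CH2:6]1`, C6-C3 forms and N1-C8 forms. Each path is one reaction step. On each, C6-N4 drops to a single bond, and the triple bond between C3 and C8 ends as a double bond. The aryl-bearing carbon C8 thus ends up bonded to C6 on path 2 and to N1 on path 1.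

Which pairing should the structures prefer? The forecaster reasoned that C6 would be the electrophilic end and that N1 would be the nucleophilic end. It expected the unoccupied frontier orbital of the alkyne to have its larger lobe on C3. The forecaster reasoned that the best orbital match would pair N1 with C3 and C6 with C8. It judged that the chlorophenyl ring would sit uncomfortably next to N1 and the ring carbonyl group on path 1. The forecaster expected that path 2 would have the lower barrier, and it judged that the margin would be real but not huge. Energies are given in electronic energy at ωB97M-V/def2-TZVP//B3LYP-D3(BJ)/def2-SVP in the gas phase and a barrier is counted from the separated molecules, unless something else is named. The blind forecast that path 2 would have the lower barrier holds: the barrier in electronic energy above the separated molecules at ωB97M-V/def2-TZVP//B3LYP-D3(BJ)/def2-SVP in the gas phase on path 1, 11.3 kcal/mol, is higher than that on path 2, 9.9 kcal/mol. As to the size of the separation, the blind forecast of 2.5 kcal/mol for the gap by which path 2 would lie below the other, both barriers taken in electronic energy above the separated molecules at ωB97M-V/def2-TZVP//B3LYP-D3(BJ)/def2-SVP in the gas phase, came out 1.1 kcal/mol too large, which counts as a hit.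

What stands between the two paths, then? Path 2 is favoured over path 1, of the paths computed, and the barrier in electronic energy above the separated molecules at ωB97M-V/def2-TZVP//B3LYP-D3(BJ)/def2-SVP in the gas phase of path 2 lies 1.4 kcal/mol below that of path 1. The levels tried are divided on this ordering, and the one behind it is ωB97M-V/def2-TZVP.

How far has each path come at its transition state? The charges are IAO charges and the bond orders are of Wiberg's kind, in the IAO basis, at B3LYP-D3(BJ)/def2-SVP. The transition state is early in both paths. On path 2, C6-C8 stands at 33% of its change in bond order at the transition state of path 2, and N1-C3 stands at 25% of its change in bond order. Turning to path 1, C6-C3 stands at 37% of its change in bond order at the transition state of path 1, and N1-C8 stands at 17% of its change in bond order. In that structure, at the transition state of path 1, N1-C8 is less advanced than C6-C3.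

Where do the two transition states differ in charge? The two paths are about the same in the charge on C6 and the charge on N1, all at the transition state. The alkyne carbons are the atoms left to compare. Path 2 has C8 with a charge of -0.12 e at the transition state of path 2 and C3 with a charge of 0.03 e. Path 1 has C3 with a charge of -0.07 e at the transition state of path 1 and C8 with a charge of -0.02 e.

What of the two products? The reaction energy in electronic energy between the separate, relaxed molecules of the two sides at ωB97M-V/def2-TZVP//B3LYP-D3(BJ)/def2-SVP in the gas phase on path 1, -56.2 kcal/mol, is higher than that on path 2, -58.7 kcal/mol.

The geometries themselves come from a second level, and there the barrier in electronic energy above the separated molecules at B3LYP-D3(BJ)/def2-SVP in the gas phase on path 1, 5.9 kcal/mol, and that on path 2, 6.0 kcal/mol, are about the same.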